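The ring to watch in `C[C:3](C)=[S+:1][O-:6].COC(OC)[C:2]#[C:4]C>>COC(OC)[C:2]1=[C:4](C)[O:6][S:1][C:3]1(C)C` is the ring of five reacting atoms at the saddle point: C3, S1, O6, C4 and C2. As drawn, from left to right, this step is a 1,3-dipolar cycloaddition of a sulfine (a thiocarbonyl oxide) to an alkyne.

On the left, C3 carries two methyl groups and is double-bonded to S1, and S1 carries O6, with a formal plus charge on sulfur and a formal minus charge on oxygen. The partner `C[C:4]#[C:2]C(OC)OC` has its triple bond between C2 and C4, with a methyl group on C4 and a carbon bearing two methoxy groups on C2. Two bonds form: C3-C2 and O6-C4. C3-S1 drops to a single bond, and C2-C4, a triple bond on the left, is drawn as a double bond on the right.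

The saddle point and the minima on both sides were optimised at B3LYP-D3(BJ)/def2-SVP, and every other level here is a single point on those geometries. How high is the barrier to closing this ring? And how far does that number differ from level to level?

Unless something else is named, an energy here is an electronic energy at B3LYP-D3(BJ)/def2-SVP in the gas phase, and a barrier is counted from the separated molecules. The computed starting figure is a barrier of 11.4 kcal/mol in electronic energy above the separated molecules at B3LYP-D3(BJ)/def2-SVP in the gas phase. Two further levels share the basis set of the geometry's level. One of them yields a barrier of 22.5 kcal/mol in electronic energy above the separated molecules at B3LYP/def2-SVP//B3LYP-D3(BJ)/def2-SVP in the gas phase. The other yields a barrier of 11.5 kcal/mol in electronic energy above the separated molecules at PBE0-D3(BJ)/def2-SVP//B3LYP-D3(BJ)/def2-SVP in the gas phase. The remaining three levels share a second basis set. The first of these gives a barrier of 22.5 kcal/mol in electronic energy above the separated molecules at M06-2X/def2-TZVP//B3LYP-D3(BJ)/def2-SVP in the gas phase. Next comes a barrier of 21.4 kcal/mol in electronic energy above the separated molecules at ωB97M-V/def2-TZVP//B3LYP-D3(BJ)/def2-SVP in the gas phase. The third of the group gives a barrier of 24.9 kcal/mol in electronic energy above the separated molecules at ωB97X-D/def2-TZVP//B3LYP-D3(BJ)/def2-SVP in the gas phase.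

Now the whole step, from the two starting molecules to the ring product. The geometry's level has a reaction energy in electronic energy between the separate, relaxed molecules of the two sides at B3LYP-D3(BJ)/def2-SVP in the gas phase that comes to -61.3 kcal/mol. In the same basis set there is a reaction energy in electronic energy between the separate, relaxed molecules of the two sides at B3LYP/def2-SVP//B3LYP-D3(BJ)/def2-SVP in the gas phase that comes to -50.1 kcal/mol. Beside it stands a reaction energy in electronic energy between the separate, relaxed molecules of the two sides at PBE0-D3(BJ)/def2-SVP//B3LYP-D3(BJ)/def2-SVP in the gas phase that comes to -67.8 kcal/mol. The second basis set brings a reaction energy in electronic energy between the separate, relaxed molecules of the two sides at M06-2X/def2-TZVP//B3LYP-D3(BJ)/def2-SVP in the gas phase that comes to -48.4 kcal/mol. Then there is a reaction energy in electronic energy between the separate, relaxed molecules of the two sides at ωB97M-V/def2-TZVP//B3LYP-D3(BJ)/def2-SVP in the gas phase that comes to -49.9 kcal/mol. The list closes with a reaction energy in electronic energy between the separate, relaxed molecules of the two sides at ωB97X-D/def2-TZVP//B3LYP-D3(BJ)/def2-SVP in the gas phase that comes to -46.8 kcal/mol.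

Now the shifts in the barrier, each against the geometry's level, in the same order. The dispersion term comes first: at B3LYP-D3(BJ)/def2-SVP, in electronic energy, the D3(BJ) dispersion term lowers the barrier, counted from the separated molecules, by 11.1 kcal/mol. Within the same basis set, going from B3LYP-D3(BJ)/def2-SVP to PBE0-D3(BJ)/def2-SVP//B3LYP-D3(BJ)/def2-SVP, in electronic energy in the gas phase, moves the barrier, counted from the separated molecules, by 0.1 kcal/mol, which counts as about the same. For the second basis set, going from B3LYP-D3(BJ)/def2-SVP to M06-2X/def2-TZVP//B3LYP-D3(BJ)/def2-SVP, in electronic energy in the gas phase, raises the barrier, counted from the separated molecules, by 11.0 kcal/mol. Next, going from B3LYP-D3(BJ)/def2-SVP to ωB97M-V/def2-TZVP//B3LYP-D3(BJ)/def2-SVP, in electronic energy in the gas phase, raises the barrier, counted from the separated molecules, by 10.0 kcal/mol. Finally, going from B3LYP-D3(BJ)/def2-SVP to ωB97X-D/def2-TZVP//B3LYP-D3(BJ)/def2-SVP, in electronic energy in the gas phase, raises the barrier, counted from the separated molecules, by 13.4 kcal/mol.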